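Bonds made and broken in `C[Si](C)(C)[C:7]1=[CH:9][CH2:2][O:6][S@@:5](=O)[CH2:1]1>>C[Si](C)(C)[C:7]([CH:9]=[CH2:2])=[CH2:1].O=[S:5]=[O:6]`: C1-S5 breaks and C2-O6 breaks. No bond is drawn between two atoms that were unbonded in the reactant. C1-C7 rises to a double bond, C9-C2 rises to a double bond, O6-S5 rises to a double bond, and C7-C9 drops to a single bond.

Walk round the reactant to see what that list means. It is a ring of six atoms: C7, C9, C2, O6, S5, C1, and back to C7. C7 carries the trimethylsilyl group and shares the ring's one carbon-carbon double bond with C9. C2 and C1 are methylene carbons, C2 on O6 and C1 on S5. S5 also carries a second oxygen, unlabelled, drawn with a double bond to sulfur. Now check the ring bonds against the list: every one of them is on it. Two of the ring bonds break and four change order, so nothing in this ring is a bystander.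

Next, the right-hand side. Breaking the two ring bonds gives two fragments. One is a chain of four carbons, C1, C7, C9, C2: this is the diene, with C1-C7 and C9-C2 as its double bonds and C7-C9 as the single bond between them. The trimethylsilyl group stays on C7, an inner carbon of the chain. The other fragment is sulfur dioxide, with S5 doubly bonded to both oxygens. One molecule goes in, two come out. No bond to hydrogen is on the list, and neither is any bond to silicon. S5 is drawn with a set configuration, and neither product has a stereocentre.

At the saddle point the reacting atoms form a ring of six atoms, and the shape is endo. How high does that saddle point stand above the reactant?

Each number in a solvent rests on single points at the gas-phase geometries, in electronic energy at B3LYP-D3(BJ)/def2-SVP, and is set against the gas phase; the barrier is counted from the minimum at the reactant end of the path; up to 0.5 kcal/mol counts as about the same.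

In the calculation this step has a barrier of 19.5 kcal/mol in the gas phase.

S5 carries its second oxygen on both sides of the arrow.

The conductor-like model raises the barrier by 0.6 kcal/mol in acetonitrile and raises it by 0.4 kcal/mol in toluene: the second counts as about the same as in the gas phase.

C9 bears a single hydrogen on both sides of the arrow.

SMD raises the barrier by 0.9 kcal/mol in acetonitrile and raises it by 0.9 kcal/mol in toluene.

C7 bears the trimethylsilyl group on both sides of the arrow.

For each solvent the two continuum models, the conductor-like one and SMD, give barriers within 0.5 kcal/mol of each other.

Charges are IAO charges.

The labelled atoms are the ring atoms as drawn, C1, C2, C7, C9, O6 and S5, and the bonds that change at them are the ring bonds: C1-S5 breaks, C2-O6 breaks, C1-C7 rises to a double bond, C9-C2 rises to a double bond, O6-S5 rises to a double bond, and C7-C9 drops to a single bond.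

Signs aside, the labelled atoms bear 0.12 e more charge at the transition state than at the reactant end of the path.

Take 100 steps computed alike whose labelled atoms bear over 0.10 e more charge, signs aside, at the transition state: acetonitrile in the conductor-like model lowers the barrier in 64 of them, leaves it about the same in 20 and raises it in 16; this step is among the 16 with the higher barrier; in SMD acetonitrile raises this step's barrier.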